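Both paths in this case begin from the same two molecules and close the same kind of ring. One molecule is `CC[C:2]#[N+:9][CH2-:7]`, a chain of three heavy atoms, C2, N9 and C7, with an ethyl group on C2. C2 is triple-bonded to N9, which carries a formal positive charge, and the methylene end C7 carries a formal negative charge. The other molecule is `COC(=O)O[CH:3]=[CH2:5]`, in which a double bond links C3, bearing the oxygen of the carbonate group, to C5, a bare methylene end. On each path the two ends of the chain attach to the two ends of that double bond in the same step, and C3-C5 drops to a single bond. Each product, as drawn, holds a five-membered ring of four carbons and one nitrogen, with a carbon-nitrogen double bond in the ring.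

The fork lies in which end meets which. The substituted carbon at unsubstituted carbon path is drawn as `CC[C:2]#[N+:9][CH2-:7].COC(=O)O[CH:3]=[CH2:5]>>CC[C:2]1=[N:9][CH2:7][C@@H:3](OC(=O)OC)[CH2:5]1`: C2-C5 and C7-C3 form, giving `CC[C:2]1=[N:9][CH2:7][C@@H:3](OC(=O)OC)[CH2:5]1`. Here the methylene C5 stands between C2 and the carbonate-bearing C3, and C3 is bonded to C7. The substituted carbon at substituted carbon path is drawn as `CC[C:2]#[N+:9][CH2-:7].COC(=O)O[CH:3]=[CH2:5]>>CC[C:2]1=[N:9][CH2:7][CH2:5][C@@H:3]1OC(=O)OC`: C2-C3 and C7-C5 form, giving `CC[C:2]1=[N:9][CH2:7][CH2:5][C@@H:3]1OC(=O)OC`. Here C3 is bonded directly to C2, and C5 and C7 make up a two-carbon link to N9.

The two pairings raise three open questions. How far has each new bond come at its transition state? Does one bond of a pair run ahead of its partner? And how high is the barrier on each path?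

The new bonds can be followed through their bond orders, and bond orders are Wiberg bond orders in the IAO basis, at B3LYP-D3(BJ)/def2-SVP. In the calculation, C2-C5 has made 25% of its change in bond order at the transition state of the substituted carbon at unsubstituted carbon path, and C7-C3 has made 24% of its change in bond order. At the transition state of the substituted carbon at unsubstituted carbon path, C2-C5 and C7-C3 are about equally far along. Turning to the other pairing, C2-C3 has made 25% of its change in bond order at the transition state of the substituted carbon at substituted carbon path, and C7-C5 has made 25% of its change in bond order. Here too the pair can be compared directly: C7-C5 and C2-C3 are about equally far along at the transition state of the substituted carbon at substituted carbon path. As for the position of the saddle points along the paths, the transition state is early in both paths. Set side by side, the two paths are about the same in the mean share of their change in bond order that the two forming bonds have made and the synchronicity, all at the transition state.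

What separates the two structures is where the carbonate group stands relative to the new bonds, and the next question is how high each saddle point lies. For the energies, energies are given in electronic energy at ωB97M-V/def2-TZVP//B3LYP-D3(BJ)/def2-SVP in the gas phase and a barrier is counted from the separated molecules, unless something else is named. With both saddle points located, from the substituted carbon at unsubstituted carbon path to the substituted carbon at substituted carbon path the barrier in electronic energy above the separated molecules at ωB97M-V/def2-TZVP//B3LYP-D3(BJ)/def2-SVP in the gas phase goes down by 1.1 kcal/mol, from 5.7 kcal/mol to 4.6 kcal/mol. On these barriers, the substituted carbon at substituted carbon path is favoured over the substituted carbon at unsubstituted carbon path, of the paths computed.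

How do the two products compare in energy? In the calculation, the reaction energy in electronic energy between the separate, relaxed molecules of the two sides at ωB97M-V/def2-TZVP//B3LYP-D3(BJ)/def2-SVP in the gas phase on the substituted carbon at unsubstituted carbon path, -80.5 kcal/mol, is lower than that on the substituted carbon at substituted carbon path, -78.6 kcal/mol.

One further comparison of the barriers remains: the barrier in electronic energy above the separated molecules at B3LYP-D3(BJ)/def2-SVP in the gas phase on the substituted carbon at unsubstituted carbon path, 2.9 kcal/mol, is higher than that on the substituted carbon at substituted carbon path, 1.5 kcal/mol.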